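Notes on this step, for later use. The forecaster could see the structures, the bonds that change, the level, the medium and what was being asked. It could see no energy, no length and no charge from the calculation. The reaction as it was drawn: `C[S@:9](=O)c1ccoc1.C[C:8](=[O:1])[O:4][OH:6]>>C[S@:9](=O)(c1ccoc1)=[O:6].C[C:8]([OH:1])=[O:4]`.

The step drawn here, read from left to right, is an oxidation of a sulfoxide to a sulfone by a peracid.

Partner A is `C[S@:9](=O)c1ccoc1`, which bears S9, and partner B is `C[C:8](=[O:1])[O:4][OH:6]`, which bears O1, H6, O4, O6 and C8.

Reading the drawing: S9 carries a methyl group, an oxygen and a furan ring. In partner B, C8 carries O1 and O4, O4 is joined to O6, and O6 is joined to H6. S9-O6 forms, H6-O1 forms, O6-H6 breaks and O6-O4 breaks.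

The forecaster reasoned that the sulfur lone pair would attack O6 while O6-O4 broke and H6 moved onto O1. It reasoned that a sulfoxide, already oxidised once, would hold its remaining lone pair more tightly than a sulfide and would be a weaker nucleophile. The forecaster thought the furyl ring would not help much. It concluded that the barrier from the complex should be noticeably higher than for a simple sulfide.

For the geometry, the forecaster pictured O6-O4 stretched well past its equilibrium length but still unbroken. It assumed that H6 would stay essentially bound to O6 and that the proton shift would lag. The forecaster reasoned that the peracid would already have an internal contact between H6 and O1, so the H6-O1 distance should be only somewhat shorter at the saddle point. The forecaster judged that a strongly exothermic step should not have a late transition state. It argued that the stretching of O6-O4 and the weakened sulfur nucleophile would push the saddle point past a purely early geometry. The forecaster concluded that the transition state would be central.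

Now the optimised structures, beginning with the oxygen-oxygen bond. The calculation has O6-O4 measuring 1.43 Å at the reactant end of the path, then O6-O4 measuring 1.81 Å at the transition state. The forecast of 1.90 Å for O6-O4 came out 0.09 Å too long, which counts as a hit.

Next, the contact that receives the hydrogen. The saddle point has H6-O1 measuring 1.66 Å. The forecast of 1.75 Å for H6-O1 came out 0.09 Å too long, which counts as a hit.

The bond that the hydrogen is leaving shows O6-H6 measuring 0.99 Å at the reactant end of the path, then O6-H6 measuring 1.01 Å at the transition state. For the new bond to sulfur, the optimised structures give S9-O6 measuring 2.09 Å, then S9-O6 measuring 1.48 Å at the product end of the path.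

How high is the saddle point? The level is M06-2X/def2-TZVP//B3LYP-D3(BJ)/def2-SVP in the gas phase and the energies are given in free energy (harmonic, 1 M), unless something else is named; a barrier is counted from the complex of the two partners.

The barrier in free energy (harmonic, 1 M) above the complex of the two partners in the gas phase, always with the saddle point and the minima on both sides as optimised at B3LYP-D3(BJ)/def2-SVP, comes to 12.7 kcal/mol at B3LYP-D3(BJ)/def2-SVP, 9.3 kcal/mol at B3LYP/6-31G(d), 21.6 kcal/mol at ωB97M-V/def2-TZVP, 21.9 kcal/mol at ωB97X-D/def2-SVP and 24.7 kcal/mol at M06-2X/def2-TZVP. The blind forecast of 22.0 kcal/mol for the barrier in free energy (harmonic, 1 M) above the complex of the two partners at M06-2X/def2-TZVP//B3LYP-D3(BJ)/def2-SVP in the gas phase came out 2.7 kcal/mol too low.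

For the step as a whole, the calculation has a reaction energy of -74.8 kcal/mol in free energy (harmonic, 1 M) between the minima at the two ends of the path at M06-2X/def2-TZVP//B3LYP-D3(BJ)/def2-SVP in the gas phase.

What does each partner pay at the saddle point? Pulling the two apart, the electronic distortion energy of partner B at B3LYP-D3(BJ)/def2-SVP in the gas phase, 23.5 kcal/mol, is larger than that of partner A, 2.3 kcal/mol. Against that cost stands an electronic interaction energy of -21.0 kcal/mol between the two distorted partners at the transition state at B3LYP-D3(BJ)/def2-SVP in the gas phase.

Next come charges and bond orders, and the bond orders are of Wiberg's kind, in the IAO basis and the charges are IAO charges, at B3LYP-D3(BJ)/def2-SVP. Across the two partners, partner A has given up 0.42 e of charge at the transition state. The calculation places 1.09 e on S9 at the reactant end of the path, then 1.34 e on S9 at the transition state. The transferred oxygen shows -0.34 e on O6 at the reactant end of the path, then -0.49 e on O6 at the transition state.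

Now, how far has each bond come? The saddle point holds S9-O6 with a bond order of 0.35 and O6-O4 with a bond order of 0.50. O6-O4 has made 48% of its change in bond order, while S9-O6 has made 31% of its change in bond order. On the hydrogen's side, H6-O1 has made 10% of its change in bond order, and O6-H6 has made 7% of its change in bond order. Along the path H6-O1 and O6-H6 change together. The four forming and breaking bonds have made 24% of their change in bond order on average at the transition state. The blind forecast that the transition state would be central does not hold: the saddle point is early.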